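I have the step `CC(C)([C:2](C)=[O:9])[CH2:6][OH:5]>>CC(C)([CH:2](C)[OH:9])[CH:6]=[O:5]` in front of me: which bonds are at stake, and what barrier do I give it?

Two bonds have to be made, C2-H6 and O9-H5, and two have to be broken, C6-H6 and O5-H5. In this step a carbon-hydrogen bond forms, a hydrogen-oxygen bond forms, a carbon-hydrogen bond breaks, a hydrogen-oxygen bond breaks, a carbon-oxygen single bond becomes a double bond and a carbon-oxygen double bond becomes a single bond; the steps of its class, steps that start from one molecule, taken from two public data sets and computed anew, all share this pattern of bonds between the same elements. Membership goes by the changing bonds and by which of them share an atom, not by what else the molecule bears; the largest member has 10 non-hydrogen atoms.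

The reactant is a single molecule that holds a ketone and a primary alcohol. C2 is the ketone carbon: it bears a methyl group, carries the double bond to O9, and is joined to a carbon that has no hydrogen and bears two methyl groups. That carbon is also joined to C6, which leaves one atom between C2 and C6. C6 is the methylene carbon of the alcohol: it bears H6, a second hydrogen and O5, and O5 bears H5. O9 bears no hydrogen in the reactant. C6-O5 rises to a double bond, and C2-O9 drops to a single bond. At the saddle point, the reacting atoms C2, H6, C6, O5, H5 and O9 form a ring of six atoms. The product is an aldehyde and a secondary alcohol: C6 is now the aldehyde carbon, with one hydrogen and the double bond to O5, and C2 now bears the former H6 and the hydroxyl group of O9 beside its methyl group.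

The two barriers told here count from the minimum at the reactant end of the path; in this class one molecule passes through the saddle point; all at B3LYP-D3(BJ)/def2-SVP, geometries and harmonic frequencies too, as an ideal gas at 298.15 K and 1 atm. A Gibbs free energy of activation adds to the electronic barrier the changes in zero-point energy, thermal enthalpy and, times minus the temperature, entropy. This step's barrier is 53.4 kcal/mol in electronic energy and 49.6 kcal/mol in free energy: a correction of -3.8 kcal/mol. 76 steps counted for the class: a median correction of -3.2 kcal/mol, four in five between -4.3 kcal/mol and -2.5 kcal/mol; this step's correction lies inside that range. With only the electronic barrier of a further step in hand: take off 3.2 kcal/mol, keep 1.1 kcal/mol as margin; at least four of five counted steps lay inside. Here: 50.2 kcal/mol with the median correction, 49.6 kcal/mol by the calculation: 0.6 kcal/mol apart, inside the margin.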